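Two new bonds are what I have to make in `[CH2:9]=[N+:3]=[N-:8].Fc1c(F)c(F)c([C:1]#[CH:2])c(F)c1F>>Fc1c(F)c(F)c([C:1]2=[CH:2][N:8]=[N:3][CH2:9]2)c(F)c1F`: C9-C1 and N8-C2. I fix the drawing first, then I ask for numbers. The drawing shows nothing cut outright. C9-N3 drops to a single bond. C1-C2 drops to a double bond. N3-N8 stands double on both sides of the drawing. The formal charges on N3 and N8 are gone on the right-hand side.

Now the atoms one at a time. In `[CH2:9]=[N+:3]=[N-:8]`, C9 carries two hydrogens, N3 sits in the middle and N8 is the open nitrogen end. C1 holds the aryl ring, and C9 arrives there. C2 holds a hydrogen, and N8 arrives there. The product, `Fc1c(F)c(F)c([C:1]2=[CH:2][N:8]=[N:3][CH2:9]2)c(F)c1F`, closes the loop: C1 is bonded to C2 and C9, N8 is bonded to C2 and N3, and N3 is bonded to C9. At the transition state the reacting atoms C9, N3, N8, C2 and C1 form a ring of five atoms. I have four members, and all four share these bonds and this ring.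

What varies? The group on C1. `C=[N+]=[N-]` is the partner in all four. The triple-bond partners are `C#Cc1c(F)c(F)c(F)c(F)c1F` with the pentafluorophenyl group, `C#Cc1cccc(C#N)c1` with the 3-cyanophenyl group, `C#Cc1cc(F)cc(F)c1` with the 3,5-difluorophenyl group and `C#Cc1cccc([N+](=O)[O-])c1` with the 3-nitrophenyl group.

I read the rings next. Every substituent stands on a ring carbon, and none stands on a reacting atom. In the 3-cyanophenyl and 3-nitrophenyl members, one group stands meta to the ring carbon that bears C1. In the 3,5-difluorophenyl member, two fluorines stand at the two meta carbons. The pentafluorophenyl member has fluorine on all five remaining ring carbons: ortho, meta and para. That gives me two pairs as drawn. One pair carries fluorine alone, the pentafluorophenyl and 3,5-difluorophenyl members. The other pair carries one nitrogen-containing group at a meta carbon, the 3-cyanophenyl and 3-nitrophenyl members.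

The drawing is settled, and my questions are these. How high is the climb to the transition state in each member? Does a second quantity change from member to member along with it? What does the saddle point look like in each?

I need energies now. The level is ωB97M-V/def2-TZVP//B3LYP-D3(BJ)/def2-SVP in the gas phase and the energies are given in electronic energy, unless something else is named; a barrier is counted from the separated molecules. The climb comes first. In rising order of the barrier in electronic energy above the separated molecules at ωB97M-V/def2-TZVP//B3LYP-D3(BJ)/def2-SVP in the gas phase: the pentafluorophenyl member, 15.6 kcal/mol; the 3,5-difluorophenyl member, 16.8 kcal/mol, and the 3-nitrophenyl member, 16.9 kcal/mol, and the 3-cyanophenyl member, 17.0 kcal/mol, about the same. The calculation gives a range of 1.4 kcal/mol between the lowest and the highest value of the barrier in electronic energy above the separated molecules at ωB97M-V/def2-TZVP//B3LYP-D3(BJ)/def2-SVP in the gas phase in the series.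

One other quantity now: the reaction energy, member by member. In rising order of the reaction energy in electronic energy between the separate, relaxed molecules of the two sides at ωB97M-V/def2-TZVP//B3LYP-D3(BJ)/def2-SVP in the gas phase: the pentafluorophenyl member, -57.8 kcal/mol; the 3,5-difluorophenyl member, -56.7 kcal/mol, and the 3-nitrophenyl member, -56.5 kcal/mol, and the 3-cyanophenyl member, -56.3 kcal/mol, about the same.

I leave the energies and turn to the geometry of the saddle point. The optimised structure has 2.26 Å for C9-C1 and 2.28 Å for N8-C2 at the transition state of the pentafluorophenyl member. Beside it stands 2.26 Å for C9-C1 and 2.28 Å for N8-C2 at the transition state of the 3-cyanophenyl member. Then I read 2.25 Å for C9-C1 and 2.28 Å for N8-C2 at the transition state of the 3,5-difluorophenyl member, and next 2.27 Å for C9-C1 and 2.29 Å for N8-C2 at the transition state of the 3-nitrophenyl member.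

Distances alone leave me short of a measure of progress. Bond orders come next: the bond orders are of Wiberg's kind, in the IAO basis, at B3LYP-D3(BJ)/def2-SVP. The transition state is early in all four members. In numbers, the two forming bonds have made 26% of their change in bond order on average at the transition state of the pentafluorophenyl member, and the two forming bonds have made 27% of their change in bond order on average at the transition state of the 3-cyanophenyl member. The other pair stands beside these: the two forming bonds have made 27% of their change in bond order on average at the transition state of the 3,5-difluorophenyl member, and the two forming bonds have made 27% of their change in bond order on average at the transition state of the 3-nitrophenyl member.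

How evenly is that change shared between C9-C1 and N8-C2? The calculation finds a synchronicity of 0.91 at the transition state of the pentafluorophenyl member, and a synchronicity of 0.91 at the transition state of the 3-cyanophenyl member. For the remaining pair I take a synchronicity of 0.92 at the transition state of the 3,5-difluorophenyl member and a synchronicity of 0.89 at the transition state of the 3-nitrophenyl member.

I ask the same thing once more, bond by bond. At the transition state of the 3,5-difluorophenyl member, C9-C1 and N8-C2 are about equally far along. At the transition state of the 3-cyanophenyl member, C9-C1 and N8-C2 are about equally far along.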